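`C[N+:1](=[CH2:5])[CH2-:2].CO[C:6]#[CH:9]>>CO[C:6]1=[CH:9][CH2:5][N:1](C)[CH2:2]1`

`C[N+:1](=[CH2:5])[CH2-:2].OC[C:6]#[CH:9]>>C[N:1]1[CH2:5][CH:9]=[C:6](CO)[CH2:2]1`

Taken from left to right as drawn, the one reaction is a 1,3-dipolar cycloaddition of an azomethine ylide to an alkyne and so is the other.

The single change between the two structures is the group on C6: a methoxy group, bound through its oxygen, in the methoxy member, and a hydroxymethyl group, bound through its methylene carbon, in the hydroxymethyl member. The left-hand side of each reaction holds two molecules. One is the azomethine ylide, in which N1 carries a positive formal charge and a double bond to C5, and C2 carries a negative formal charge. The other is a terminal alkyne with the triple bond C9-C6 and a hydrogen on C9. The right-hand side holds one molecule, a five-membered ring of N1, C5, C9, C6 and C2 with N1 neutral. In both members, C5-C9 and C2-C6 are new bonds. C5-N1 drops to a single bond, and C9-C6 drops to a double bond. C6 is an atom whose bonds change, and the varied group stands directly on it on both sides.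

The reaction energies compared are electronic ones, for the gas phase; both reaction energies are defined alike: the difference between the separate, relaxed molecules of the two sides, with the left-hand side subtracted; which member has the lower, that is the more negative, reaction energy is said only for differences above 1.0 kcal/mol; reactants and products keep the structures optimised at B3LYP-D3(BJ)/def2-SVP, at whichever level their energy is computed.

At B3LYP-D3(BJ)/def2-SVP the methoxy member shows a reaction energy of -95.9 kcal/mol, the hydroxymethyl member one of -88.0 kcal/mol; the two differ by 7.9 kcal/mol, with the methoxy member the lower.

The methoxy member's reaction energy at B3LYP-D3(BJ)/def2-TZVP amounts to -88.4 kcal/mol, the hydroxymethyl member's to -79.9 kcal/mol; the methoxy member's reaction energy is the lower of the two, by 8.5 kcal/mol.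

Subtracting the methoxy member's reaction energy from the hydroxymethyl member's gives the energy of a formal exchange: the hydroxymethyl member's reaction forwards, the methoxy member's backwards.

The step from B3LYP-D3(BJ)/def2-SVP to B3LYP-D3(BJ)/def2-TZVP changes the reaction energy of the methoxy member by +7.5 kcal/mol and that of the hydroxymethyl member by +8.1 kcal/mol; the difference reads +7.9 kcal/mol at B3LYP-D3(BJ)/def2-SVP and +8.5 kcal/mol at B3LYP-D3(BJ)/def2-TZVP and so changes by 0.6 kcal/mol.

From 374 reactions of this class 545 pairs were formed and counted: by size, reaction energies shift by 7.3 kcal/mol in the median and differences change by 0.5 kcal/mol; eight in ten differences change by no more than 0.9 kcal/mol; ranking is possible at B3LYP-D3(BJ)/def2-SVP for 468 pairs: at B3LYP-D3(BJ)/def2-TZVP the ranking comes out the same in 448, opposite in none, too close to call in 20; this pair was itself counted.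

For a pair of the class that was not counted, the difference at B3LYP-D3(BJ)/def2-TZVP can be put equal to the one at B3LYP-D3(BJ)/def2-SVP, a rule that is off by 0.9 kcal/mol or less eight times out of ten; of the 468 ranked pairs the ranking survives in 448; one reaction energy alone shifts by 7.3 kcal/mol in the median, at least double the 0.5 kcal/mol of a difference; what is measured is the change of level, not the error of either level.

The rule, applied to this pair, misses by 0.6 kcal/mol, within the 0.9 kcal/mol allowed; the ranking is the same both times: the methoxy member lies lower at B3LYP-D3(BJ)/def2-SVP and at B3LYP-D3(BJ)/def2-TZVP.

How often such an estimate holds was counted on some computed cases of the class; for further cases it may hold less often.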